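`O=[C:3]1CN[CH:8]=[N:2][O:4]1`

A: Begin with the ring of four reacting atoms at the saddle point: C3, O4, C8 and N2. All the bond changes of `O=[C:3]1CN[CH:8]=[N:2][O:4]1>>O=[C:3]1CN[CH:8]2[N:2]1[O:4]2` take place among them.

B: Read them off the reactant `O=[C:3]1CN[CH:8]=[N:2][O:4]1` for me.

A: O4 links the carbonyl carbon C3 to N2, and N2 is doubly bonded to C8. On the way to `O=[C:3]1CN[CH:8]2[N:2]1[O:4]2` the bond C3-O4 breaks and N2-C3 forms, so the acyl carbon passes from oxygen to nitrogen. Then C8-O4 forms, and a three-membered ring of C8, N2 and O4 appears in the product. C8-N2 drops to a single bond.

B: The six-membered ring of the reactant becomes a five-membered ring fused to that small one. Where were the geometries found?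

A: The saddle point and the minima on both sides of it were optimised at B3LYP-D3(BJ)/def2-SVP. The other levels are single points on those structures.

B: Then I have questions. How high is the barrier for this acyl shift? How much does the number move when the level changes? What does the dispersion term contribute?

A: The convention comes ahead of any value: barriers are counted from the minimum at the reactant end of the path; unless something else is named they are given in electronic energy, in the gas phase, at B3LYP-D3(BJ)/def2-SVP.

B: Good. Now the barrier, level by level.

A: The calculation gives the whole series, for with the saddle point and the minima on both sides kept as optimised at B3LYP-D3(BJ)/def2-SVP, the barrier in electronic energy above the minimum at the reactant end of the path in the gas phase comes to 66.5 kcal/mol at B3LYP-D3(BJ)/def2-SVP, 66.2 kcal/mol at B3LYP/def2-SVP, 63.7 kcal/mol at M06-2X/def2-TZVP and 61.9 kcal/mol at ωB97M-V/def2-TZVP.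

B: And the reaction energy across the same series?

A: For the geometry's own level the calculation gives a reaction energy of 29.5 kcal/mol in electronic energy between the minima at the two ends of the path at B3LYP-D3(BJ)/def2-SVP in the gas phase. The same method stripped of its dispersion term yields a reaction energy of 29.3 kcal/mol in electronic energy between the minima at the two ends of the path at B3LYP/def2-SVP//B3LYP-D3(BJ)/def2-SVP in the gas phase. Next comes a reaction energy of 23.9 kcal/mol in electronic energy between the minima at the two ends of the path at M06-2X/def2-TZVP//B3LYP-D3(BJ)/def2-SVP in the gas phase. The final level gives a reaction energy of 23.6 kcal/mol in electronic energy between the minima at the two ends of the path at ωB97M-V/def2-TZVP//B3LYP-D3(BJ)/def2-SVP in the gas phase.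

B: Back to the barrier and its shifts. The dispersion term, please.

A: According to the calculation, at B3LYP-D3(BJ)/def2-SVP, in electronic energy, the D3(BJ) dispersion term moves the barrier, counted from the minimum at the reactant end of the path, by 0.2 kcal/mol, which counts as about the same.

B: And the two single-point levels with another basis set?

A: Here going from B3LYP-D3(BJ)/def2-SVP to M06-2X/def2-TZVP//B3LYP-D3(BJ)/def2-SVP, in electronic energy in the gas phase, lowers the barrier, counted from the minimum at the reactant end of the path, by 2.8 kcal/mol.

B: The remaining one?

A: In the calculation, going from B3LYP-D3(BJ)/def2-SVP to ωB97M-V/def2-TZVP//B3LYP-D3(BJ)/def2-SVP, in electronic energy in the gas phase, lowers the barrier, counted from the minimum at the reactant end of the path, by 4.5 kcal/mol.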